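`C[C:6]#[CH:5].CC(=O)OC[S:7][OH:4]>>CC(=O)OC[S@@:7](/[CH:5]=[CH:6]/C)=[O:4]`

`C[C:6]#[CH:5].C1CC1[S:7][OH:4]>>C/[CH:6]=[CH:5]/[S@:7](C1CC1)=[O:4]`

Read from left to right, both reactions drawn here are of one class: each is a syn addition of a sulfenic acid to an alkyne over five centres, giving the vinyl sulfoxide.

The two structures differ at a single position, the group on S7: the acetoxymethyl member carries an acetoxymethyl group there, the cyclopropyl member a cyclopropyl group. In the acetoxymethyl member, a methylene carbon is bonded to S7, and that carbon also bears the single-bonded oxygen of an acetate ester. In the cyclopropyl member, S7 is bonded to a ring carbon. That ring has three carbon atoms. Each sulfenic acid has S7 bonded to O4, and O4 carries H4. The alkyne partner is propyne in both members, with C5 as its terminal carbon and C6 as the internal carbon bearing the methyl group. In both reactions C5-S7 forms and C6-H4 forms, while O4-H4 breaks. C6-C5, drawn triple in the alkyne, is drawn double in the product, and S7-O4 goes from single to double. S7 is an atom that gains a bond, so the varied group stands directly on a reacting atom, and the bond joining it to S7 is drawn alike on both sides. In each vinyl sulfoxide, S7 bears the varied group, O4 and C5, and C6 bears the methyl group and the former H4.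

No structure is optimised anew for the other kind of energy: geometries and harmonic frequencies are those of B3LYP-D3(BJ)/def2-SVP; the level B3LYP-D3(BJ)/def2-SVP and the gas phase apply to every barrier here; the zero of both barriers is the separated molecules; gaps of 1.0 kcal/mol or less are left uncalled; the free energies are for 298.15 K, each molecule taken as an ideal gas at 1 atm; at the saddle point the two molecules move as one: of two molecules' translation and rotation only one molecule's is left, and the free energy counts that loss where the electronic energy does not.

In electronic energy, the acetoxymethyl member has a barrier of 17.7 kcal/mol and the cyclopropyl member one of 11.8 kcal/mol: the two lie 5.9 kcal/mol apart, and the cyclopropyl member has the lower barrier.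

The acetoxymethyl member comes to a barrier of 26.9 kcal/mol in free energy, the cyclopropyl member to one of 21.7 kcal/mol: the two lie 5.2 kcal/mol apart, and the cyclopropyl member has the lower barrier.

Going from electronic energy to free energy, the barrier of the acetoxymethyl member moves by +9.2 kcal/mol, that of the cyclopropyl member by +9.9 kcal/mol; with its sign, as the cyclopropyl member's barrier less the acetoxymethyl member's, the gap reads -5.9 kcal/mol and then -5.2 kcal/mol: a move of 0.7 kcal/mol.

Over 274 counted pairs, made of 197 reactions of this class, the sizes of the moves have these medians: 10.3 kcal/mol for a barrier, 0.3 kcal/mol for a gap; for eight of ten gaps the move is 0.7 kcal/mol or less; counted over the 119 pairs whose gap is called in electronic energy: the same order in free energy in 101, the other order in none, too close to call in 18; this pair is among those counted.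

For a further pair of this class, what the gap is in electronic energy serves as the estimate in free energy, and eight of ten stay within 0.7 kcal/mol of that; a single barrier is another matter: its median move, 10.3 kcal/mol, is at least twice the gap's, 0.3 kcal/mol; how true the harmonic treatment is lies outside these numbers.

Here the gap moves by 0.7 kcal/mol, which is within the allowance of 0.7 kcal/mol; and the order stands: the lower barrier is the cyclopropyl member's in electronic energy and in free energy.

How often such an estimate holds was counted on some computed cases of the class; for further cases it may hold less often.

With the geometries unchanged, a better level, ωB97M-V/def2-TZVP, gives electronic barriers of 23.9 kcal/mol for the acetoxymethyl member and 19.0 kcal/mol for the cyclopropyl member.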